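In the reactant, `O=[S@@:8]1[O:5][CH2:2][CH:3]=[CH:7][C@@H:6]1c1ccc(C(F)(F)F)cc1`, a para-trifluoromethylphenyl group sits on C6, which also bears one hydrogen and is bonded to S8 and C7. At the other end of the carbon chain, C2 is a methylene carbon bonded to O5 and C3. S8 carries a doubly bonded oxygen outside the ring, besides its bonds to O5 and C6. The ring has six atoms, in the order S8, O5, C2, C3, C7, C6, and its one carbon-carbon double bond lies between C3 and C7, each of which bears one hydrogen. C6 and S8 are stereocentres as drawn. The product side holds two separate molecules: sulfur dioxide, `O=[S:8]=[O:5]`, and the open-chain diene `FC(F)(F)c1ccc(/[CH:6]=[CH:7]\[CH:3]=[CH2:2])cc1`. The step drawn here, read from left to right, is a retro-hetero-Diels-Alder loss of sulfur dioxide from a sultine to a diene. Two bonds of the ring break: C6-S8 and C2-O5. The sulfur dioxide takes S8, O5 and the oxygen outside the ring; the diene takes the four carbons C6, C7, C3 and C2 and the aryl group. C6-C7 rises to a double bond, C3-C2 rises to a double bond, and C7-C3 drops to a single bond. O5-S8 rises to a double bond. The aryl group stands on C6, at one terminus of the diene, cis to C3 across C6-C7 as drawn, and the other terminus, C2, is a methylene end. Both levels are run on one set of geometries, from B3LYP-D3(BJ)/def2-SVP; a reaction energy is the difference between the separate, relaxed molecules of the two sides; the comparison is of electronic energies in the gas phase. This step's reaction energy is 14.5 kcal/mol at B3LYP-D3(BJ)/def2-SVP and 8.4 kcal/mol at ωB97M-V/def2-TZVP; that is a shift of -6.1 kcal/mol. In this class, with 326 steps counted, the same change of level shifts the reaction energy by -5.8 kcal/mol in the median, by -6.9 kcal/mol to -4.1 kcal/mol in eight of ten; this step is among those counted and lies inside that span. For a further step in this class, its reaction energy at B3LYP-D3(BJ)/def2-SVP less 5.8 kcal/mol stands for the one at ωB97M-V/def2-TZVP, give or take 1.7 kcal/mol, that span's farthest reach from its median; such a margin covers the move from one level to the other and says nothing of the error left at the second. For this step the rule yields 14.5 kcal/mol less 5.8 kcal/mol, that is 8.7 kcal/mol; the calculation at ωB97M-V/def2-TZVP has 8.4 kcal/mol, a gap of 0.3 kcal/mol, inside the margin.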